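`COC[CH2:8][CH2:4][S@@+:7](C)[CH2-:3]`

Which of the bonds H8-C3, H8-C8 and C4-S7 have to be made and which broken in the step `COC[CH2:8][CH2:4][S@@+:7](C)[CH2-:3]>>C[S:7][CH3:3].COC[CH:8]=[CH2:4]`, and what is each molecule on its two sides? The step drawn here, read from left to right, is an alpha',beta elimination of a free sulfonium ylide over five centres, the ylide carbon taking the beta hydrogen, giving an alkene and a sulfide. H8-C3 is the new bond, while H8-C8 and C4-S7 are lost. C8-C4 rises to a double bond. The left side holds one molecule, the ylide `[CH2-:3][S@+:7](C)[CH2:4][CH2:8]COC`, neutral overall, with a positive formal charge on S7 and a negative formal charge on C3, a methylene carbon bonded to S7. S7 is a stereocentre as drawn and carries a methyl group. C4 is a methylene carbon between S7 and C8. C8 is a methylene carbon too, H8 is one of its two hydrogens, and it bears a methoxymethyl group. The right side holds two neutral molecules. One is dimethyl sulfide `C[S:7][CH3:3]`, in which C3, now holding the former H8, is a methyl group on S7. The other is the methyl allyl ether `[CH2:4]=[CH:8]COC`, with C4 as the terminal methylene end of the alkene. Both reaction energies are taken between the separate, relaxed molecules of the two sides, the reactant side's energy being taken off the product side's; geometries, harmonic frequencies and energies are all computed at B3LYP-D3(BJ)/def2-SVP in the gas phase; in this class one molecule becomes two; free energies are for ideal gases at 298.15 K, each species at 1 atm. In electronic energy the reaction energy is -29.4 kcal/mol, in free energy -43.4 kcal/mol: this step's correction comes to -14.0 kcal/mol. The entropy term alone comes to -12.8 kcal/mol: two molecules move and turn freely where one did, and what was vibration is now free motion; beside the entropy term stands -1.2 kcal/mol of zero-point energy and thermal enthalpy. Across all classes, over 8,144 computed steps in which one molecule becomes two (none larger than 24 non-hydrogen atoms), the median correction is -15.1 kcal/mol, four in five from -17.1 kcal/mol to -13.3 kcal/mol; for a similar step of a class not counted here: take 15.1 kcal/mol off its electronic reaction energy; margin 2.0 kcal/mol. The margin is too narrow for some kinds of splitting, though, which take off about 18 kcal/mol. The 50 steps counted for this class have their median correction at -12.9 kcal/mol, and four in five of the corrections lie between -13.6 kcal/mol and -11.8 kcal/mol; this step lies under that range. The reaction energy in free energy of a further step of this class is estimated by its electronic reaction energy less 12.9 kcal/mol, the margin being 1.1 kcal/mol (how far that range reaches from its median); the two margins come from how far the corrections scatter; the error of the level itself is in neither. This step by the coarser rule: -44.5 kcal/mol, against -43.4 kcal/mol from the calculation, a gap of 1.1 kcal/mol, inside that rule's margin of 2.0 kcal/mol. By the class's rule the estimate is -29.4 kcal/mol less 12.9 kcal/mol, or -42.3 kcal/mol: a gap of 1.1 kcal/mol to the computed -43.4 kcal/mol, inside that rule's margin of 1.1 kcal/mol; of the two rules neither lands nearer; since the class's margin is the longer side of the class's range, a step beyond the end nearer the median can still lie inside that margin.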